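`C/[CH:1]=[C:7](\C#N)[O:6][B:4](C)C.C[CH:8]=[O:5]`

Which bonds have to be made and which broken here: C1-C8 and B4-O5 made, O6-B4 broken? Start from the reaction as drawn, with its reacting atoms labelled: `C/[CH:1]=[C:7](\C#N)[O:6][B:4](C)C.C[CH:8]=[O:5]>>C[C@@H:1]([C:7](C#N)=[O:6])[C@@H:8](C)[O:5][B:4](C)C`. The step drawn here, read from left to right, is an aldol addition of a boron enolate to an aldehyde over a ring of six in which boron passes from the enolate's oxygen to the aldehyde's.

What do you have on the left? Two molecules. One is the boron enolate: a double bond joins C1 to C7, C1 carries a methyl group and a hydrogen, C7 carries a cyano group and O6, and O6 is bound to B4, which bears two methyl groups. The drawing places the methyl group on C1 and the cyano group on C7 on the same side of that double bond. The other molecule is acetaldehyde, with O5 double-bonded to C8, and C8 carrying a methyl group and a hydrogen.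

And on the right? One molecule, an acyl cyanide with a boron-bound oxygen further along its chain. C1-C8 is the new carbon-carbon bond, and it links the two partners. B4-O5 is the new boron-oxygen bond, while O6-B4 is lost. C1-C7 drops to a single bond, C7-O6 rises to a double bond, and O5-C8 drops to a single bond. What becomes of C1 and C8? Each now bears four different groups, and the product is drawn with a set configuration at both.

The level is B3LYP-D3(BJ)/def2-SVP in the gas phase, for geometries and harmonic frequencies too; in this class two molecules become one; each reaction energy is the difference between the separate, relaxed molecules of the two sides: what the product side has, less what the reactant side has; 298.15 K, every species an ideal gas at 1 atm; the entropy term means minus the temperature times the entropy of the product side less that of the reactant side, so lost entropy shows as a plus. For this step the calculation gives a reaction energy of -22.9 kcal/mol in electronic energy and of -6.1 kcal/mol in free energy: its correction is +16.8 kcal/mol. By itself the entropy term is +13.6 kcal/mol: of two molecules' translation and rotation only one molecule's is left in the product; the rest of the correction, +3.2 kcal/mol, is zero-point energy and thermal enthalpy. Taking every class together, over 30,148 computed steps in which two molecules become one, none larger than 28 non-hydrogen atoms, the correction has a median of +18.1 kcal/mol, and four in five lie between +16.0 kcal/mol and +19.8 kcal/mol; a step of an unknown class can go by the rule by the count of molecules: add 18.1 kcal/mol to its electronic reaction energy, with a margin of 2.1 kcal/mol. That count is mostly of cycloadditions, though, and a whole class of any kind can lie outside its margin, often at about 15 kcal/mol. Narrowed to this class (70 counted steps) the median correction is +16.3 kcal/mol and four in five fall between +15.0 kcal/mol and +16.9 kcal/mol; the step told here stands inside that range. To estimate the reaction energy in free energy of a further step of this class, add 16.3 kcal/mol to its electronic reaction energy and allow a margin of 1.3 kcal/mol (how far that range reaches from its median: at least four in five of the counted steps stay within that margin); a margin here is on the correction alone, not on the reaction energy's own accuracy. On this step the rule by the count of molecules gives -4.8 kcal/mol against -6.1 kcal/mol computed: 1.3 kcal/mol apart, inside the count's margin of 2.1 kcal/mol. By the class's median, -22.9 kcal/mol plus 16.3 kcal/mol, the estimate for this step is -6.6 kcal/mol: a gap of 0.5 kcal/mol to the computed -6.1 kcal/mol, inside the class's margin of 1.3 kcal/mol; of the two the class's rule lands nearer.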